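`Fc1cc(F)c[n:3]c1.C1CC1[C:9](=[O:2])[O:6][OH:4]`

Notes to self, peracid step. N3 is the ring nitrogen of a pyridine: its two neighbouring ring carbons carry hydrogen, and each of those is joined to a carbon bearing fluorine. In the peracid, C9 carries the cyclopropyl group, a double bond to O2 and a single bond to O6; O6 is joined to O4, and O4 carries H4. Drawn out: `Fc1cc(F)c[n:3]c1.C1CC1[C:9](=[O:2])[O:6][OH:4]>>Fc1cc(F)c[n+:3]([O-:4])c1.C1CC1[C:9]([OH:2])=[O:6]`.

The step drawn here, read from left to right, is an oxidation of a pyridine at nitrogen to its N-oxide by a peracid.

N3-O4 and H4-O2 form, while O4-H4 and O4-O6 break. On the acid side, C9-O2 drops to a single bond and O6-C9 rises to a double bond.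

The forecaster reasoned that the two fluorines would withdraw electron density and lower the energy of the nitrogen lone pair, making N3 a weaker nucleophile. The forecaster expected that to raise the barrier relative to an electron-rich amine. It judged the cyclopropyl group to be mildly electron-releasing and of small effect on the peroxide. The forecaster reasoned that swapping the weak oxygen-oxygen bond for a strong nitrogen-oxygen bond should make the step exothermic. It expected the delocalized carboxyl group of the acid to add to that gain. It thought the electron-poor ring would trim the gain slightly.

Ground rules before any energy: here the level is ωB97M-V/def2-TZVP//B3LYP-D3(BJ)/def2-SVP in the gas phase, energies are told in electronic energy and a barrier is measured from the separated molecules, save where something else is named. The calculation finds a 26.6 kcal/mol barrier at ωB97M-V/def2-TZVP//B3LYP-D3(BJ)/def2-SVP in the gas phase, in electronic energy, above the separated molecules. The blind forecast of 22.0 kcal/mol for the barrier in electronic energy above the separated molecules at ωB97M-V/def2-TZVP//B3LYP-D3(BJ)/def2-SVP in the gas phase was 4.6 kcal/mol too low.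

Now the same saddle point, one kind of energy at a time. With zero-point energy included, it sits at a 26.3 kcal/mol barrier at ωB97M-V/def2-TZVP//B3LYP-D3(BJ)/def2-SVP in the gas phase, in electronic energy with zero-point energy, above the separated molecules. Enthalpy comes to a 26.3 kcal/mol barrier at ωB97M-V/def2-TZVP//B3LYP-D3(BJ)/def2-SVP in the gas phase, in enthalpy, above the separated molecules. Turning to free energy, the calculation has a 36.9 kcal/mol barrier at ωB97M-V/def2-TZVP//B3LYP-D3(BJ)/def2-SVP in the gas phase, in free energy (harmonic, 1 atm), above the separated molecules. Treating the low modes separately gives a 38.6 kcal/mol barrier at ωB97M-V/def2-TZVP//B3LYP-D3(BJ)/def2-SVP in the gas phase, in free energy (low modes after Grimme, 1 atm), above the separated molecules.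

The standard state of a free energy for dissolved species is a fixed reference concentration, unit molarity, in place of the reference pressure used for a gas. Switching to it gives a 35.0 kcal/mol barrier at ωB97M-V/def2-TZVP//B3LYP-D3(BJ)/def2-SVP in the gas phase, in free energy (harmonic, 1 M), above the separated molecules, and with the low-mode treatment a 36.8 kcal/mol barrier at ωB97M-V/def2-TZVP//B3LYP-D3(BJ)/def2-SVP in the gas phase, in free energy (low modes after Grimme, 1 M), above the separated molecules.

Up to here every count began at the separated molecules. There is a second place to start. From there comes a 34.0 kcal/mol barrier at ωB97M-V/def2-TZVP//B3LYP-D3(BJ)/def2-SVP in the gas phase, in electronic energy, above the complex of the two partners. The free-energy counterpart is a 33.5 kcal/mol barrier at ωB97M-V/def2-TZVP//B3LYP-D3(BJ)/def2-SVP in the gas phase, in free energy (harmonic, 1 atm), above the complex of the two partners.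

Last, where the step leads. The path closes with a -24.4 kcal/mol reaction energy at ωB97M-V/def2-TZVP//B3LYP-D3(BJ)/def2-SVP in the gas phase, in electronic energy, between the minima at the two ends of the path. The same two minima show a -26.7 kcal/mol reaction energy at B3LYP-D3(BJ)/def2-SVP in the gas phase, in electronic energy, between the minima at the two ends of the path. The two sides come to a -19.6 kcal/mol reaction energy at ωB97M-V/def2-TZVP//B3LYP-D3(BJ)/def2-SVP in the gas phase, in electronic energy, between the separate, relaxed molecules of the two sides. The blind forecast of -45.0 kcal/mol for the reaction energy in electronic energy between the separate, relaxed molecules of the two sides at ωB97M-V/def2-TZVP//B3LYP-D3(BJ)/def2-SVP in the gas phase was 25.4 kcal/mol too low.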